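In `C[S@:9](=O)[O:7][CH2:3][C:8](Br)=[CH2:2]>>C[S@@:9](=O)([CH2:2][C:8](Br)=[CH2:3])=[O:7]`, C8 bears a bromine atom and stands between the two reacting carbons, the methylene C3, which carries O7, and the terminal methylene C2; S9 bears a methyl group, an oxo oxygen and O7. The step drawn here, read from left to right, is a [2,3] rearrangement of an allyl sulfinate to an allyl sulfone. In the reactant, O7 links S9 to C3, and S9 has three neighbours. The C3-O7 bond breaks and the C2-S9 bond forms, giving S9 a fourth neighbour. The C2-C8 bond drops to a single bond, the C8-C3 bond rises to a double bond, and C3 becomes the terminal methylene of the product. The O7-S9 bond rises to a double bond, so S9 in the product bears two oxo oxygens. At the saddle point, the reacting atoms C2, C8, C3, O7 and S9 form a ring of five atoms. The barriers told here are electronic energies, all at B3LYP-D3(BJ)/def2-SVP; every barrier is taken from the reactant at its lowest located minimum; a solvent model enters by single points alone, on the geometries optimised in the gas phase. For this step a barrier of 37.3 kcal/mol in the gas phase stands beside one of 35.5 kcal/mol in a conductor-like polarizable continuum model of toluene; the shift with the change of medium is -1.8 kcal/mol. Among the steps counted for the class, 96 in all, the barrier shifts by a median of -1.7 kcal/mol, in eight of ten steps by -2.4 kcal/mol to -1.4 kcal/mol; this step is one of the counted; it lies within that span. As for a further step of this class, the barrier in the conductor-like model of toluene is estimated as the one in the gas phase less 1.7 kcal/mol; the margin on that is 0.7 kcal/mol (so far does the span reach from its median); that margin is on the change of medium alone. Worked through for this step, 37.3 kcal/mol less 1.7 kcal/mol equals 35.6 kcal/mol; the barrier computed in the conductor-like model of toluene is 35.5 kcal/mol, so that 0.1 kcal/mol lies between the two, inside the margin; had nothing been taken off, 1.8 kcal/mol would lie between the two.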